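The nitrile sulfide `[S-:7][N+:1]#[C:3]c1ccc(Cl)cc1` has a carbon, C3, that bears the chlorophenyl ring and is joined through N1 to a terminal sulfur, S7; the drawing puts a formal positive charge on N1 and a formal negative charge on S7. The alkyne `C[C:9]#[C:5]OC` has two reacting carbons of its own: C5 bears the methoxy group and C9 bears the methyl group. Both partners differ at their two reacting ends, so two pairings can be drawn. On the methoxy-bearing carbon at carbon path, C3-C5 and S7-C9 form: `Clc1ccc([C:3]#[N+:1][S-:7])cc1.CO[C:5]#[C:9]C>>CO[c:5]1[c:3](-c2ccc(Cl)cc2)[n:1][s:7][c:9]1C`. The product `CO[c:5]1[c:3](-c2ccc(Cl)cc2)[n:1][s:7][c:9]1C` has the methoxy-bearing carbon bonded to the aryl-bearing carbon. On the methoxy-bearing carbon at sulfur path, C3-C9 and S7-C5 form: `Clc1ccc([C:3]#[N+:1][S-:7])cc1.CO[C:5]#[C:9]C>>CO[c:5]1[s:7][n:1][c:3](-c2ccc(Cl)cc2)[c:9]1C`. The product `CO[c:5]1[s:7][n:1][c:3](-c2ccc(Cl)cc2)[c:9]1C` has the methoxy-bearing carbon bonded to sulfur. The ring in either product holds C3, N1, S7, C5 and C9, and what differs is their sequence.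

The forecaster reasoned that donation from the methoxy oxygen would push electron density onto C9. C9 would then be the nucleophilic end of the alkyne and C5 its electrophilic end. On the dipole, C3 should be the electrophilic end and S7 the nucleophilic one. The forecaster reasoned that the filled orbital of the alkyne should pair with the empty orbital of the dipole. C3 should then bond to C9, and S7 should close onto C5. The pairing of C3 with C5 and of S7 with C9 would oppose the polarization of both partners. The forecaster judged that electronic matching should decide, since each path would bring the aryl group next to a small substituent. The forecaster expected that the methoxy-bearing carbon at sulfur path would have the lower barrier.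

What follows is electronic energy at ωB97M-V/def2-TZVP on geometries from B3LYP-D3(BJ)/def2-SVP in the gas phase wherever nothing else is named, with each barrier counted from the separated molecules. The blind forecast that the methoxy-bearing carbon at sulfur path would have the lower barrier does not hold: the barrier in electronic energy above the separated molecules at ωB97M-V/def2-TZVP//B3LYP-D3(BJ)/def2-SVP in the gas phase on the methoxy-bearing carbon at carbon path, 13.4 kcal/mol, and that on the methoxy-bearing carbon at sulfur path, 13.5 kcal/mol, are about the same. The barrier in electronic energy above the separated molecules at ωB97M-V/def2-TZVP//B3LYP-D3(BJ)/def2-SVP in the gas phase of the methoxy-bearing carbon at sulfur path and that of the methoxy-bearing carbon at carbon path lie 0.1 kcal/mol apart, which counts as about the same. On this question, the methoxy-bearing carbon at carbon path and the methoxy-bearing carbon at sulfur path lie too close to name a winner. At the product side of each path, the reaction energy in electronic energy between the separate, relaxed molecules of the two sides at ωB97M-V/def2-TZVP//B3LYP-D3(BJ)/def2-SVP in the gas phase on the methoxy-bearing carbon at carbon path, -91.7 kcal/mol, and that on the methoxy-bearing carbon at sulfur path, -91.8 kcal/mol, are about the same.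

What do the two saddle points look like? The charges are IAO charges and the bond orders are of Wiberg's kind, in the IAO basis, at B3LYP-D3(BJ)/def2-SVP. In their place along the path, the transition state is early in both paths. The two paths are about the same in the mean share of their change in bond order that the two forming bonds have made and the charge on C3, all at the transition state. The contrast lies in the balance between the two forming bonds. The synchronicity at the transition state of the methoxy-bearing carbon at sulfur path, 0.84, is smaller than that at the transition state of the methoxy-bearing carbon at carbon path, 0.96. On the path that joins C3 to C5, C3-C5 and S7-C9 are about equally far along at the transition state of the methoxy-bearing carbon at carbon path. The sulfur end of the dipole differs as well: the charge on S7 at the transition state of the methoxy-bearing carbon at sulfur path, 0.06 e, is more positive than that at the transition state of the methoxy-bearing carbon at carbon path, 0.03 e. The alkyne carbons come next. The methoxy-bearing carbon at carbon path shows C5 with a charge of 0.07 e at the transition state of the methoxy-bearing carbon at carbon path and C9 with a charge of -0.11 e. The methoxy-bearing carbon at sulfur path shows C5 with a charge of 0.12 e at the transition state of the methoxy-bearing carbon at sulfur path and C9 with a charge of -0.18 e. With the functional and basis set used for the geometries, the barrier in electronic energy above the separated molecules at B3LYP-D3(BJ)/def2-SVP in the gas phase on the methoxy-bearing carbon at sulfur path, 10.9 kcal/mol, is higher than that on the methoxy-bearing carbon at carbon path, 9.3 kcal/mol.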